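Two bonds have to be made in `C1CC1[C:3]([CH:8]=[CH2:1])=[CH2:2].CCOC(=O)[C:4]#[CH:5]>>CCOC(=O)[C:4]1=[CH:5][CH2:2][C:3](C2CC2)=[CH:8][CH2:1]1`: C1-C4 and C2-C5. Nothing has to break outright. On one side, C1, C8, C3 and C2 make a chain of four carbons, with double bonds at C1-C8 and C3-C2 and a single bond at C8-C3. C3 carries the cyclopropyl group. On the other side, C4 and C5 are the ends of a triple bond, with the ethyl ester on C4 and a hydrogen on C5. Closing the two new bonds gives a six-membered ring. In that ring C8-C3 rises to a double bond, C1-C8 drops to a single bond, C3-C2 drops to a single bond and C4-C5 drops to a double bond.

As drawn, from left to right, this step is a Diels-Alder reaction with an alkyne as the dienophile. Turning an acyl group about its bond to the alkyne carbon can give more than one saddle point, and only one of them is given here, so its barrier is not shown to be the lowest; in a check of twelve reactions of ester and ketone alkynes (b3lyp-d3bj with def2-svp, three starts each, one group turned) two or three were found, the next about as high as the lowest on ten.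

The saddle point and the minima on both sides were optimised at B3LYP-D3(BJ)/def2-SVP. At the saddle point the reacting atoms form a ring of six atoms. Every other level here is a single point on those geometries. If I pick up a barrier for this step from a paper, how far does the number depend on the level behind it? And what does each change of level do to it?

One convention comes before any number: unless something else is named, barriers are counted from the separated molecules and given in electronic energy, in the gas phase, at B3LYP-D3(BJ)/def2-SVP.

Start with the dispersion term. At B3LYP-D3(BJ)/def2-SVP, in electronic energy, the D3(BJ) dispersion term lowers the barrier, counted from the separated molecules, by 8.1 kcal/mol. The next two levels share a functional and differ in basis set. Taking them in turn, from B3LYP-D3(BJ)/def2-SVP to M06-2X/6-31G(d)//B3LYP-D3(BJ)/def2-SVP the barrier, counted from the separated molecules, rises by 3.6 kcal/mol; both barriers are in electronic energy in the gas phase. From B3LYP-D3(BJ)/def2-SVP to M06-2X/def2-TZVP//B3LYP-D3(BJ)/def2-SVP the barrier, counted from the separated molecules, rises by 6.3 kcal/mol; both barriers are in electronic energy in the gas phase. The remaining two levels each bring a functional of their own. From B3LYP-D3(BJ)/def2-SVP to PBE0-D3(BJ)/def2-TZVP//B3LYP-D3(BJ)/def2-SVP the barrier, counted from the separated molecules, moves by 0.2 kcal/mol: the two values count as about the same; both barriers are in electronic energy in the gas phase. From B3LYP-D3(BJ)/def2-SVP to ωB97X-D/6-311+G(d,p)//B3LYP-D3(BJ)/def2-SVP the barrier, counted from the separated molecules, rises by 6.5 kcal/mol; both barriers are in electronic energy in the gas phase.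

Now the barriers themselves, in that same order, with the geometry's own level in front. With the saddle point and the minima on both sides kept as optimised at B3LYP-D3(BJ)/def2-SVP, the barrier in electronic energy above the separated molecules in the gas phase comes to 10.9 kcal/mol at B3LYP-D3(BJ)/def2-SVP, 19.0 kcal/mol at B3LYP/def2-SVP, 14.5 kcal/mol at M06-2X/6-31G(d), 17.2 kcal/mol at M06-2X/def2-TZVP, 11.1 kcal/mol at PBE0-D3(BJ)/def2-TZVP and 17.4 kcal/mol at ωB97X-D/6-311+G(d,p).

What about the two ends of the step, with the ring closed on one side and the two starting molecules on the other? The list opens with a reaction energy of -74.8 kcal/mol between the separate, relaxed molecules of the two sides, in electronic energy at B3LYP-D3(BJ)/def2-SVP in the gas phase. Beside it stands a reaction energy of -68.4 kcal/mol between the separate, relaxed molecules of the two sides, in electronic energy at B3LYP/def2-SVP//B3LYP-D3(BJ)/def2-SVP in the gas phase. Next comes a reaction energy of -76.6 kcal/mol between the separate, relaxed molecules of the two sides, in electronic energy at M06-2X/6-31G(d)//B3LYP-D3(BJ)/def2-SVP in the gas phase. The calculation continues with a reaction energy of -69.3 kcal/mol between the separate, relaxed molecules of the two sides, in electronic energy at M06-2X/def2-TZVP//B3LYP-D3(BJ)/def2-SVP in the gas phase. Then there is a reaction energy of -77.9 kcal/mol between the separate, relaxed molecules of the two sides, in electronic energy at PBE0-D3(BJ)/def2-TZVP//B3LYP-D3(BJ)/def2-SVP in the gas phase. The list closes with a reaction energy of -72.9 kcal/mol between the separate, relaxed molecules of the two sides, in electronic energy at ωB97X-D/6-311+G(d,p)//B3LYP-D3(BJ)/def2-SVP in the gas phase.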